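What does the step `COC(=O)[C@@H:8]([CH3:5])[O:3][CH:6]=[O:1]>>COC(=O)[CH:8]=[CH2:5].[O:3]=[CH:6][OH:1]` do to its atoms, and how high is its barrier?

The ring in which the bonds change has six atoms at the saddle point: H5, C5, C8, O3, C6 and O1, in that sequence around the ring, and in the transition state the carbonyl group of the methyl ester is s-cis to the forming C5-C8 double bond. The reactant as drawn shows where these atoms come from. C8 is a stereocentre that bears one hydrogen, the methyl ester group, the methyl carbon C5 and the oxygen O3. O3 links C8 to the formyl carbon C6, and C6 carries the carbonyl oxygen O1 and a hydrogen of its own. H5 is one of the three hydrogens on C5. A walk from H5 through C5, C8, O3 and C6 reaches O1 as the sixth atom, so a bond from O1 to H5 closes the ring at the saddle point.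

The product side says what must change. H5-O1 forms, and H5-C5 breaks. C8-O3 breaks as well. C5-C8 rises to a double bond, which gives the alkene of methyl acrylate, with the ester group still on C8. O3-C6 rises to a double bond and C6-O1 drops to a single bond, so the two oxygens of the formyl group trade roles: O3, the bridging oxygen of the reactant, is the carbonyl oxygen of formic acid, and O1, the carbonyl oxygen of the reactant, bears H5 as its hydroxyl group. Counted as drawn, one bond forms, two bonds break and three change their order, all in the same step. One molecule gives two, and the stereocentre at C8 is gone in the alkene.

No structure was relaxed in a solvent: each number there rests on single points at the gas-phase geometries and is set against the gas phase; energies are electronic, at B3LYP-D3(BJ)/def2-SVP, the barrier counted from the minimum at the reactant end of the path; 0.5 kcal/mol or less counts as about the same. The calculation finds for this step a barrier of 46.8 kcal/mol in the gas phase. C6 keeps its own hydrogen on both sides of the reaction as drawn. The conductor-like model raises the barrier by 0.4 kcal/mol in acetonitrile and raises it by 0.2 kcal/mol in toluene: both count as about the same as in the gas phase. The methyl ester group on C8 carries no labelled atom in the reaction as drawn. SMD raises the barrier by 0.7 kcal/mol in acetonitrile and raises it by 0.3 kcal/mol in toluene: the second counts as about the same as in the gas phase. For each solvent the two continuum models, the conductor-like one and SMD, give barriers within 0.5 kcal/mol of each other. Charges are IAO charges. The named atoms are, as drawn, the carbons C5 and C8, the bridging oxygen O3, the formyl carbon C6, the carbonyl oxygen O1 and the hydrogen H5; at them H5-O1 forms, H5-C5 and C8-O3 break, C5-C8 and O3-C6 rise to double bonds, and C6-O1 drops to a single bond. The named atoms bear 0.36 e more charge, whatever its sign, at the transition state than at the reactant end of the path. Take 100 steps computed alike whose named atoms bear over 0.10 e more charge, signs aside, at the transition state: acetonitrile in the conductor-like model lowers the barrier in 64 of them, leaves it about the same in 20 and raises it in 16; this step is among the 20 with about the same barrier; in SMD acetonitrile raises this step's barrier.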